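Student: Where along the path does the hydroxymethyl carbon of `OC#CNCCO` let go of one carbon and take hold of the other, and how high is the climb?

Tutor: Start with the drawing, `O[C:9]#[C:7][NH:3][CH2:8][CH2:1]O`. C9 and C7 are joined by a triple bond. C9 carries a hydroxyl group, and C7 carries the nitrogen N3, which has one hydrogen. N3 is bonded to the methylene C8, and C8 to the methylene C1, which bears the second hydroxyl group. In the product, `[H]/[O+]=[C:9](/[C-:7]=[NH+:3]\[CH2-:8])[CH2:1]O`, C1 with its hydroxyl group stands on C9. The C1-C9 bond forms and the C1-C8 bond breaks. C8 is left as a terminal methylene on N3 with a formal negative charge. C7 is drawn negative as well, while N3 and the oxygen on C9 are drawn positive.

Before any number, consider what someone would make of these drawings alone. The forecaster reasoned that the carbon left behind could find support only from the neighbouring nitrogen. It reasoned that a product with so much separated charge should lie high above the reactant, so the transition state should come late. The forecaster judged the bond to be cut an ordinary link between two alkyl carbons with no good leaving group, so it expected a very demanding climb. It also expected the cleavage to run ahead of the new bond, and it pictured a single saddle passed in two recognisable phases.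

Now walk the path. Two conventions come up front: what follows is electronic energy at B3LYP-D3(BJ)/def2-SVP in the gas phase wherever nothing else is named, with each barrier counted from the minimum at the reactant end of the path, and charges are IAO charges and bond orders are Wiberg bond orders in the IAO basis.

Look at C1 where it sits between its old partner and its new one: at 51% of the stretch of the path in which the bonds change the electronic energy at B3LYP-D3(BJ)/def2-SVP in the gas phase is 68.4 kcal/mol above the minimum at the reactant end of the path, with C1-C9 at 2.25 Å (bond order 0.33), C1-C8 at 2.22 Å (0.48). The top of the climb is close by, as the transition state lies at 54% of the stretch of the path in which the bonds change. There the calculation finds a 68.7 kcal/mol barrier in electronic energy above the minimum at the reactant end of the path at B3LYP-D3(BJ)/def2-SVP in the gas phase. A second treatment on the same geometry gives a 75.6 kcal/mol barrier in electronic energy above the minimum at the reactant end of the path at ωB97M-V/def2-TZVP//B3LYP-D3(BJ)/def2-SVP in the gas phase. As to the height, the blind forecast of 65.0 kcal/mol for the barrier in electronic energy above the minimum at the reactant end of the path at B3LYP-D3(BJ)/def2-SVP in the gas phase was 3.7 kcal/mol too low. Regarding the place of the saddle, the blind forecast that the transition state would be late does not hold: judged by how far the bond changes have come, the transition state is central.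

Student: And past the top, what should I watch?

Tutor: Keep your eye on the same two distances from C1, now on the product side: at 76% of the stretch of the path in which the bonds change the electronic energy at B3LYP-D3(BJ)/def2-SVP in the gas phase is 58.9 kcal/mol above the minimum at the reactant end of the path, with C1-C9 at 1.95 Å (bond order 0.71), C1-C8 at 2.42 Å (0.15).

Student: Which of the two bonds is quicker to change?

Tutor: Each bond has its own marker on the path. For the old bond, C1-C8 is half changed at 49% of the stretch of the path in which the bonds change. For the new bond, C1-C9 is half changed at 61% of that stretch. On the sequence itself: the blind forecast that C1-C8 would change before C1-C9 along the path has the numbers leaning its way: they put C1-C8 ahead, though not by enough on every measure for a firm call. The forecast that the path would run in two stages does not hold: along the path the bonds change in one stage.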